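`C[C:3](=[O:4])[C@@H:8](C1CC1)[SiH3:7]>>C/[C:3]([O:4][SiH3:7])=[CH:8]\C1CC1`

`C[C:3](=[O:4])[C@@H:8](c1ccncc1)[SiH3:7]>>C/[C:3]([O:4][SiH3:7])=[CH:8]\c1ccncc1`

The two reactions drawn here belong to one class: read from left to right, each is a 1,3-shift of a silyl group from carbon to oxygen.

What stays the same in the cyclopropyl member and the 4-pyridyl member is the reacting core. Each reactant is a methyl ketone: C3 bears a methyl group, holds a double bond to O4 and is joined to C8. C8 is a stereocentre, and it carries one hydrogen, the silyl group through its silicon Si7, and one further group. In both members the Si7-O4 bond forms and the Si7-C8 bond breaks. The silyl group is therefore carried from carbon to the carbonyl oxygen, across the C8-C3-O4 chain. C8-C3 rises to a double bond, and C3-O4 drops to a single bond.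

The one group that is changed stands directly on C8, an atom whose bond to silicon breaks. In the cyclopropyl member it is a three-membered carbon ring. In the 4-pyridyl member it is a six-membered ring with one nitrogen, attached through the ring carbon opposite that nitrogen. The bond from this group to C8 is drawn single on both sides.

The products are silyl enol ethers. In each, C3 holds the methyl group and O4, which now bears the silyl group, and C8 keeps its hydrogen and the varied group.

The geometries come from the gas phase for both media; two barriers that lie 1.0 kcal/mol or less apart count as too close to call; electronic energy and the level B3LYP-D3(BJ)/def2-SVP apply to every barrier here; both members' barriers are counted from the reactant at its lowest located minimum.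

The barriers in the gas phase are 29.4 kcal/mol for the cyclopropyl member and 26.4 kcal/mol for the 4-pyridyl member; between the two lies a gap of 3.0 kcal/mol, the 4-pyridyl member being the lower.

In a conductor-like polarizable continuum model of toluene one finds a barrier of 29.5 kcal/mol for the cyclopropyl member and of 26.2 kcal/mol for the 4-pyridyl member, a gap of 3.3 kcal/mol with the 4-pyridyl member as the lower.

From the gas phase to the conductor-like model of toluene the cyclopropyl member's barrier moves by +0.1 kcal/mol and the 4-pyridyl member's by -0.2 kcal/mol; the 4-pyridyl member's barrier less the cyclopropyl member's makes a gap of -3.0 kcal/mol before the change and of -3.3 kcal/mol after, a move of 0.3 kcal/mol.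

Over 150 counted pairs, made of 150 reactions of this class, the sizes of the moves have these medians: 0.4 kcal/mol for a barrier, 0.3 kcal/mol for a gap; for eight of ten gaps the move is 0.6 kcal/mol or less; the order that is called in the gas phase, in 98 pairs, stands in the conductor-like model of toluene in 92, is turned round in none and is too close to call in 6; this pair is one of those counted.

For a further pair of this class, take the gap in the gas phase as the estimate of the gap in the conductor-like model of toluene, usually to within 0.6 kcal/mol; a single barrier moves further, though by less than twice as much: 0.4 kcal/mol in the median against 0.3 kcal/mol; none of these numbers says how accurate the continuum model is.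

With 0.3 kcal/mol, the move of this pair's gap lies within the allowance of 0.6 kcal/mol; the order of the two holds, with the 4-pyridyl member the lower in the gas phase as in the conductor-like model of toluene.

How often such an estimate holds was counted on some computed cases of the class; for further cases it may hold less often.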